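Question: for the step `COC(=O)[C:6]1=[C:2]([N+](=O)[O-])[C@@H:4]2CC[C@H:9]1[C:3]2=[O:1]>>COC(=O)[C:6]1=[CH:9]CC[CH:4]=[C:2]1[N+](=O)[O-].[C-:3]#[O+:1]`, how high is the barrier, and what does that number depend on?

Answer: The bonds to break are C4-C3 and C9-C3, the two links that hold the carbonyl carbon C3 as a bridge across the ring. No bond forms between atoms that were apart. C3 leaves with O1, and C3-O1 ends as the triple bond of carbon monoxide. Three further bonds change in the ring. C4-C2 rises to a double bond, C6-C9 rises to a double bond, and C2-C6 drops to a single bond. The double bond of the reactant, which joins C2, the carbon bearing the nitro group, to C6, the carbon bearing the ester group, thus gives way to two double bonds on either side of C2-C6. The six-membered ring stays, and its two methylene groups are carried along unchanged. The step drawn here, read from left to right, is a cheletropic loss of carbon monoxide from a cyclic ketone to a diene.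

What the structures leave open is energy. How high is the saddle point between this ketone and the two products? From which minimum is the climb counted? How far does the number move when the level of theory changes on the same geometries? Where does the step end?

Unless something else is named, an energy here is an electronic energy at ωB97M-V/def2-TZVP on geometries from B3LYP-D3(BJ)/def2-SVP in the gas phase, and a barrier is counted from the reactant at its lowest located minimum. With that convention, the loss of carbon monoxide faces a barrier of 34.3 kcal/mol in electronic energy above the reactant at its lowest located minimum at ωB97M-V/def2-TZVP//B3LYP-D3(BJ)/def2-SVP in the gas phase.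

The reactant here is one molecule, so no pair of partners enters the count. From a second starting point, the same saddle point carries a barrier of 34.0 kcal/mol in electronic energy above the minimum at the reactant end of the path at ωB97M-V/def2-TZVP//B3LYP-D3(BJ)/def2-SVP in the gas phase.

Now the level of theory, with the structures held fixed. On the geometries optimised at B3LYP-D3(BJ)/def2-SVP, the saddle point's and those of the minima on both sides, the barrier in electronic energy above the reactant at its lowest located minimum in the gas phase comes to 31.3 kcal/mol at B3LYP-D3(BJ)/def2-SVP, 30.2 kcal/mol at B3LYP-D3(BJ)/6-31G(d), 31.1 kcal/mol at M06-2X/6-311+G(d,p), 37.9 kcal/mol at PBE0-D3(BJ)/def2-SVP and 34.3 kcal/mol at ωB97M-V/def2-TZVP. How far does each level move the barrier from the value at the geometry's own level? In one case, in electronic energy in the gas phase, the change from B3LYP-D3(BJ)/def2-SVP to B3LYP-D3(BJ)/6-31G(d)//B3LYP-D3(BJ)/def2-SVP lowers the barrier, counted from the reactant at its lowest located minimum, by 1.1 kcal/mol. In a second case, in electronic energy in the gas phase, the change from B3LYP-D3(BJ)/def2-SVP to M06-2X/6-311+G(d,p)//B3LYP-D3(BJ)/def2-SVP moves the barrier, counted from the reactant at its lowest located minimum, by 0.2 kcal/mol, which counts as about the same. In a third case, in electronic energy in the gas phase, the change from B3LYP-D3(BJ)/def2-SVP to PBE0-D3(BJ)/def2-SVP//B3LYP-D3(BJ)/def2-SVP raises the barrier, counted from the reactant at its lowest located minimum, by 6.6 kcal/mol.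

Where does the step lead? The path ends with a reaction energy of -0.6 kcal/mol in electronic energy between the minima at the two ends of the path at ωB97M-V/def2-TZVP//B3LYP-D3(BJ)/def2-SVP in the gas phase. The step shows a reaction energy of 1.6 kcal/mol in electronic energy between the minima at the two ends of the path at B3LYP-D3(BJ)/def2-SVP in the gas phase.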